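Let us put both molecules on the board: `C/[N+:2]([O-:7])=[CH:8]/c1ccc(F)cc1.C[C:4]#[C:1]C(F)(F)F>>C[N:2]1[O:7][C:4](C)=[C:1](C(F)(F)F)[C@H:8]1c1ccc(F)cc1`. On the left, N2 carries a methyl group and a formal positive charge, O7 carries a formal negative charge, and C8, double-bonded to N2, carries one hydrogen and a fluorophenyl ring. In the alkyne, C4 carries a methyl group and C1 carries a trifluoromethyl group.

As drawn, from left to right, this step is a 1,3-dipolar cycloaddition of a nitrone to an alkyne.

On the right we find C8-C1 and O7-C4 as new bonds, and they close a five-membered ring of N2, O7, C4, C1 and C8. C8-N2 drops to a single bond, and C1-C4 stands as a double bond in the product. At the saddle point the reacting atoms form a ring of five atoms. We take that saddle point and the minima on both sides as optimised at B3LYP-D3(BJ)/def2-SVP, and every other level here is a single point on those structures.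

How high does the saddle point stand above the separated molecules? And how far apart do the levels put that number? For what comes now, unless something else is named, an energy here is an electronic energy at B3LYP-D3(BJ)/def2-SVP in the gas phase and a barrier is counted from the separated molecules. The calculation finds a barrier of 5.7 kcal/mol at B3LYP-D3(BJ)/def2-SVP in the gas phase, in electronic energy, above the separated molecules for this step.

Now we write the other levels beside it, beginning with those that keep the basis set of the optimisation. The saddle point here shows a barrier of 4.9 kcal/mol at PBE0-D3(BJ)/def2-SVP//B3LYP-D3(BJ)/def2-SVP in the gas phase, in electronic energy, above the separated molecules. The next row of the board carries a barrier of 7.9 kcal/mol at ωB97X-D/def2-SVP//B3LYP-D3(BJ)/def2-SVP in the gas phase, in electronic energy, above the separated molecules. Its neighbour on the board carries a barrier of 11.0 kcal/mol at ωB97X-D/6-311+G(d,p)//B3LYP-D3(BJ)/def2-SVP in the gas phase, in electronic energy, above the separated molecules. Two levels remain. One of them assigns this step a barrier of 7.5 kcal/mol at M06-2X/6-31G(d)//B3LYP-D3(BJ)/def2-SVP in the gas phase, in electronic energy, above the separated molecules. The other assigns it a barrier of 9.5 kcal/mol at M06-2X/6-311+G(d,p)//B3LYP-D3(BJ)/def2-SVP in the gas phase, in electronic energy, above the separated molecules.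

What about the product end of the path? We keep the same order of rows. The first row has a -50.7 kcal/mol reaction energy at B3LYP-D3(BJ)/def2-SVP in the gas phase, in electronic energy, between the separate, relaxed molecules of the two sides, and beside it stands a -57.8 kcal/mol reaction energy at PBE0-D3(BJ)/def2-SVP//B3LYP-D3(BJ)/def2-SVP in the gas phase, in electronic energy, between the separate, relaxed molecules of the two sides. The next two rows hold a -57.5 kcal/mol reaction energy at ωB97X-D/def2-SVP//B3LYP-D3(BJ)/def2-SVP in the gas phase, in electronic energy, between the separate, relaxed molecules of the two sides and a -51.0 kcal/mol reaction energy at ωB97X-D/6-311+G(d,p)//B3LYP-D3(BJ)/def2-SVP in the gas phase, in electronic energy, between the separate, relaxed molecules of the two sides. The last two hold a -57.1 kcal/mol reaction energy at M06-2X/6-31G(d)//B3LYP-D3(BJ)/def2-SVP in the gas phase, in electronic energy, between the separate, relaxed molecules of the two sides and a -51.6 kcal/mol reaction energy at M06-2X/6-311+G(d,p)//B3LYP-D3(BJ)/def2-SVP in the gas phase, in electronic energy, between the separate, relaxed molecules of the two sides.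

Now we return to the saddle point and set each level against the level of the geometry, row by row.

On the first row, with B3LYP-D3(BJ)/def2-SVP as the reference, PBE0-D3(BJ)/def2-SVP//B3LYP-D3(BJ)/def2-SVP moves the barrier, counted from the separated molecules, by no more than 0.8 kcal/mol, in electronic energy in the gas phase: the two values count as about the same. On the second, with B3LYP-D3(BJ)/def2-SVP as the reference, ωB97X-D/def2-SVP//B3LYP-D3(BJ)/def2-SVP gives a barrier, counted from the separated molecules, that is 2.2 kcal/mol higher, in electronic energy in the gas phase. On the third, with B3LYP-D3(BJ)/def2-SVP as the reference, ωB97X-D/6-311+G(d,p)//B3LYP-D3(BJ)/def2-SVP gives a barrier, counted from the separated molecules, that is 5.3 kcal/mol higher, in electronic energy in the gas phase. On the fourth, with B3LYP-D3(BJ)/def2-SVP as the reference, M06-2X/6-31G(d)//B3LYP-D3(BJ)/def2-SVP gives a barrier, counted from the separated molecules, that is 1.8 kcal/mol higher, in electronic energy in the gas phase. And on the fifth row of the board, with B3LYP-D3(BJ)/def2-SVP as the reference, M06-2X/6-311+G(d,p)//B3LYP-D3(BJ)/def2-SVP gives a barrier, counted from the separated molecules, that is 3.8 kcal/mol higher, in electronic energy in the gas phase.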